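`CC(=O)c1ccc([C@@H:1]([CH:6]=[CH2:2])[S:5][C:3]#[N:8])cc1`

A: On C1 sit a hydrogen, the sulfur S5, the vinyl carbon C6 and an aryl ring with an acetyl group opposite. S5 carries the cyano carbon C3, which ends in N8, and C6 is joined to the methylene end C2.

B: And the step as drawn?

A: `CC(=O)c1ccc([C@@H:1]([CH:6]=[CH2:2])[S:5][C:3]#[N:8])cc1>>CC(=O)c1ccc(/[CH:1]=[CH:6]/[CH2:2][N:8]=[C:3]=[S:5])cc1`

B: Which bonds change?

A: N8-C2 forms and S5-C1 breaks. C6-C2 drops to a single bond, C3-N8 drops from a triple to a double bond, C1-C6 rises to a double bond, and C3-S5 rises to a double bond. At the transition state C1, C6, C2, N8, C3 and S5 form a ring of six atoms. As drawn, from left to right, this step is a [3,3]-sigmatropic rearrangement of an allylic cyanate or thiocyanate to an isocyanate or isothiocyanate.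

B: Before any energies, how did the forecaster read the climb?

A: The forecaster reasoned that the aryl ring on C1 would spread out partial positive or radical character and so lower the barrier. The forecaster argued that the acetyl group would counter part of that benefit.

B: And the far end of the path?

A: The forecaster reasoned that an isothiocyanate would be more stable than a thiocyanate. It also expected the moved double bond to gain conjugation with the aryl ring. It concluded that the step should run downhill.

B: Then let us have the energies.

A: What follows is electronic energy at ωB97M-V/def2-TZVP on geometries from B3LYP-D3(BJ)/def2-SVP in the gas phase, with each barrier counted from the reactant at its lowest located minimum, wherever nothing else is named. The saddle point stands at a barrier of 22.7 kcal/mol at ωB97M-V/def2-TZVP//B3LYP-D3(BJ)/def2-SVP in the gas phase, in electronic energy, above the reactant at its lowest located minimum. The blind forecast of 22.0 kcal/mol for the barrier in electronic energy above the reactant at its lowest located minimum at ωB97M-V/def2-TZVP//B3LYP-D3(BJ)/def2-SVP in the gas phase proved 0.7 kcal/mol too low, which counts as a hit.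

B: What does zero-point energy do to that?

A: With zero-point energy the step has a barrier of 22.6 kcal/mol at ωB97M-V/def2-TZVP//B3LYP-D3(BJ)/def2-SVP in the gas phase, in electronic energy with zero-point energy, above the reactant at its lowest located minimum. Enthalpy gives a barrier of 22.1 kcal/mol at ωB97M-V/def2-TZVP//B3LYP-D3(BJ)/def2-SVP in the gas phase, in enthalpy, above the reactant at its lowest located minimum.

B: And the free energy of activation, what is that?

A: It is the difference between the transition state and the reactant at a given temperature and standard state, with heat and disorder both counted. The harmonic treatment yields a barrier of 23.5 kcal/mol at ωB97M-V/def2-TZVP//B3LYP-D3(BJ)/def2-SVP in the gas phase, in free energy (harmonic, 1 atm), above the reactant at its lowest located minimum. Changing the standard state yields a barrier of 23.5 kcal/mol at ωB97M-V/def2-TZVP//B3LYP-D3(BJ)/def2-SVP in the gas phase, in free energy (harmonic, 1 M), above the reactant at its lowest located minimum.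

B: And the low modes?

A: Grimme's treatment yields a barrier of 23.2 kcal/mol at ωB97M-V/def2-TZVP//B3LYP-D3(BJ)/def2-SVP in the gas phase, in free energy (low modes after Grimme, 1 atm), above the reactant at its lowest located minimum. Its counterpart at the other standard state is a barrier of 23.2 kcal/mol at ωB97M-V/def2-TZVP//B3LYP-D3(BJ)/def2-SVP in the gas phase, in free energy (low modes after Grimme, 1 M), above the reactant at its lowest located minimum.

B: From where has all this been counted?

A: So far from the reactant at its lowest located minimum. The minimum at the reactant end of the path is a starting point of its own, and from it the step has a barrier of 22.7 kcal/mol at ωB97M-V/def2-TZVP//B3LYP-D3(BJ)/def2-SVP in the gas phase, in electronic energy, above the minimum at the reactant end of the path.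

B: Where does the step lead?

A: The blind forecast of -11.0 kcal/mol for the reaction energy in electronic energy between the reactant and the product, each at its lowest located minimum at ωB97M-V/def2-TZVP//B3LYP-D3(BJ)/def2-SVP in the gas phase proved 3.0 kcal/mol too low. The path shows a reaction energy of -7.2 kcal/mol at ωB97M-V/def2-TZVP//B3LYP-D3(BJ)/def2-SVP in the gas phase, in electronic energy, between the minima at the two ends of the path. A second count gives a reaction energy of -8.0 kcal/mol at ωB97M-V/def2-TZVP//B3LYP-D3(BJ)/def2-SVP in the gas phase, in electronic energy, between the reactant and the product, each at its lowest located minimum. The geometries themselves give a reaction energy of -16.5 kcal/mol at B3LYP-D3(BJ)/def2-SVP in the gas phase, in electronic energy, between the minima at the two ends of the path.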